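What happens to the atoms and bonds in `Cc1ccc([C:7](=[O:6])[N:4](C)[SiH3:8])cc1>>Cc1ccc(/[C:7]([O:6][SiH3:8])=[N:4]\C)cc1`?

Two bonds are at stake: Si8-O6 forms and Si8-N4 breaks. The step drawn here, read from left to right, is a 1,3-shift of a silyl group from nitrogen to oxygen. Let us go through the two sides patiently, beginning with the left, where the molecule is an amide, `Cc1ccc([C:7](=[O:6])[N:4](C)[SiH3:8])cc1`. Its carbonyl carbon C7 is joined to a benzene ring, which bears a methyl group para to C7. C7 also has a double bond to O6 and a single bond to N4. N4 bears a methyl group and the silyl group, whose silicon Si8 has three hydrogens. O6 has C7 as its only neighbour. On the right, the molecule is a silyl imidate, `C/[N:4]=[C:7](/[O:6][SiH3:8])c1ccc(C)cc1`. Both sides are neutral molecules made of the same atoms, isomers of one another. In the imidate, O6 has two neighbours, C7 and Si8, and C7-O6 drops to a single bond. N4-C7 rises to a double bond, and N4 has two neighbours, C7 and the carbon of its methyl group. Electronic energies in the gas phase are used throughout; only the level of the energy changes: the geometries are those of B3LYP-D3(BJ)/def2-SVP; by reaction energy is meant the difference between the reactant and the product, each at its lowest located minimum. The reaction energy of this step is 4.7 kcal/mol at B3LYP-D3(BJ)/def2-SVP, 3.1 kcal/mol at ωB97M-V/def2-TZVP; that is a shift of -1.6 kcal/mol. In this class, with 198 steps counted, the same change of level shifts the reaction energy by -1.7 kcal/mol in the median, by -2.9 kcal/mol to -1.3 kcal/mol in eight of ten; this step is among those counted and lies inside that span. On a further step of the class, take 1.7 kcal/mol off its reaction energy at B3LYP-D3(BJ)/def2-SVP to estimate the one at ωB97M-V/def2-TZVP, usually to within 1.2 kcal/mol, as far as that span reaches from the median; what the margin covers is the shift's spread among the counted steps, not the error of either level. This step by the rule: 4.7 kcal/mol less 1.7 kcal/mol comes to 3.0 kcal/mol, against 3.1 kcal/mol at ωB97M-V/def2-TZVP, 0.1 kcal/mol away, inside the margin.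

How often such an estimate holds was counted on some computed cases of the class; for further cases it may hold less often.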